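`CC(C)(C)[C:8]1=[CH:2][C@H:4](C)[C:7](=O)[O:9][CH2:6]1>>CC(C)(C)[C:8](/[CH:2]=[CH:4]\C)=[CH2:6].O=[C:7]=[O:9]`

`C[C@@H:4]1[CH:2]=[C:8](C(F)(F)F)[CH2:6][O:9][C:7]1=O>>C/[CH:4]=[CH:2]\[C:8](C(F)(F)F)=[CH2:6].O=[C:7]=[O:9]`

As drawn, from left to right, either reaction is a retro-hetero-Diels-Alder loss of carbon dioxide from a 3,6-dihydro-2-pyranone to a diene.

Both reactions start from a six-membered ring of five carbon atoms and one oxygen atom, a cyclic ester. Round the ring, C7 carries the carbonyl oxygen and is bonded to the ring oxygen O9, O9 to the methylene carbon C6, C6 to C8, C8 by a double bond to C2, C2 to C4, and C4, which bears a methyl group and a hydrogen, back to C7. Two ring bonds break in both reactions: C4-C7 and C6-O9. In the drawing, C4-C2 rises to a double bond, C8-C6 rises to a double bond, C2-C8 drops to a single bond, and O9-C7 rises to a double bond. One product is carbon dioxide, made up of C7, O9 and the carbonyl oxygen. The other is a diene with C6 as its methylene end, C8 and C2 at its centre, and C4 bearing the methyl group. The group that is changed stands on C8: a tert-butyl group in the tert-butyl member, a trifluoromethyl group in the trifluoromethyl member. C8 belongs to neither breaking bond; it is next to C6, which loses its bond to O9, and C2 lies between it and C4.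

Both kinds of energy rest on the geometries computed at B3LYP-D3(BJ)/def2-SVP, and the harmonic frequencies are computed there too; either member's barrier starts from the reactant at its lowest located minimum; the barriers are told at B3LYP-D3(BJ)/def2-SVP, in the gas phase, all of them; which barrier is the lower is said only for gaps over 1.0 kcal/mol; a free energy here means 298.15 K and an ideal gas at 1 atm for every molecule. The tert-butyl member comes to a barrier of 45.8 kcal/mol in electronic energy, the trifluoromethyl member to one of 47.0 kcal/mol; the tert-butyl member's is the lower by 1.2 kcal/mol. In free energy the calculation gives 42.4 kcal/mol for the tert-butyl member and 43.8 kcal/mol for the trifluoromethyl member, a gap of 1.4 kcal/mol with the tert-butyl member as the lower. Between electronic energy and free energy the two barriers move by -3.4 kcal/mol (the tert-butyl member) and -3.2 kcal/mol (the trifluoromethyl member): the gap (the trifluoromethyl member's barrier less the tert-butyl member's) goes from +1.2 kcal/mol to +1.4 kcal/mol and so moves by 0.2 kcal/mol. Over 387 counted pairs, made of 306 reactions of this class, the same change of the kind of energy moves a barrier by 2.1 kcal/mol in the median and a pair's gap by 0.5 kcal/mol, sizes without sign; eight of ten gaps move by 1.1 kcal/mol or less; the order that is called in electronic energy, in 267 pairs, stands in free energy in 242, is turned round in 1 and is too close to call in 24; the count holds this pair too. Where a further pair of the class comes in, the gap in free energy is usually found within 1.1 kcal/mol of the gap in electronic energy; the barriers themselves move at least twice as far: 2.1 kcal/mol in the median against 0.5 kcal/mol; what is counted is how the change of the kind of energy carries through a pair, not the error of the harmonic treatment. Here the gap moves by 0.2 kcal/mol and so lies within the 1.1 kcal/mol that eight of ten keep; the pair's order holds: the tert-butyl member has the lower barrier in electronic energy and in free energy.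

How often such an estimate holds was counted on some computed cases of the class; for further cases it may hold less often.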